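In `CC[C:3](C(=O)OC)=[N+:7]=[N-:1]`, the carbon C3 carries an ethyl group and a methyl ester group, bound through its carbonyl carbon, and is joined to the central nitrogen N7, which has the formal positive charge; the terminal nitrogen N1 has the formal negative charge. In `N#C[C:8]#[C:4]C#N`, each carbon of the triple bond C8-C4 carries a cyano group. The step as drawn is `CC[C:3](C(=O)OC)=[N+:7]=[N-:1].N#C[C:8]#[C:4]C#N>>CC[C@@:3]1(C(=O)OC)[N:7]=[N:1][C:4](C#N)=[C:8]1C#N`. The step drawn here, read from left to right, is a 1,3-dipolar cycloaddition of a diazo compound to an alkyne. The product is one neutral molecule that holds every atom of the two reactants, with a five-membered ring made up of C3, N7, N1, C4 and C8. Two bonds are new on the product side: C3-C8 joins the diazo carbon to one alkyne carbon, and N1-C4 joins the terminal nitrogen to the other. No bond breaks in the drawing. C3-N7, a double bond in the diazo compound, drops to a single bond in the ring. C8-C4, a triple bond in the alkyne, is a double bond in the ring. The formal charges on N7 and N1 are gone in the product, where a double bond links the two nitrogens. C3 is the one saturated atom of the ring; its four different substituents are the ethyl group, the methyl ester group, N7 and C8, and the drawing gives it one defined configuration. The two levels differ in how the energy is computed, not in the structures: the geometries are those of B3LYP-D3(BJ)/def2-SVP; by reaction energy is meant the difference between the separate, relaxed molecules of the two sides; electronic energies in the gas phase are used throughout. For this step the calculation gives a reaction energy of -32.9 kcal/mol at B3LYP/def2-SVP and of -41.7 kcal/mol at B3LYP-D3(BJ)/def2-SVP: the reaction energy shifts by -8.8 kcal/mol. Among the 479 steps counted for this class, the shift has a median of -7.3 kcal/mol, eight of ten from -9.5 kcal/mol to -5.5 kcal/mol; among those counted, this step lies inside that span. Given a further step of the class, take 7.3 kcal/mol off the value at B3LYP/def2-SVP, and the result estimates that step's reaction energy at B3LYP-D3(BJ)/def2-SVP, usually to within 2.2 kcal/mol (how far that span reaches from its median); it is the shift's spread that the margin measures: how near either level comes to the true value is another matter. Worked on this step, -32.9 kcal/mol less 7.3 kcal/mol makes -40.2 kcal/mol; at B3LYP-D3(BJ)/def2-SVP the calculation gives -41.7 kcal/mol; the difference, 1.5 kcal/mol, is inside the margin.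

How often such an estimate holds was counted on some computed cases of the class; for further cases it may hold less often.

B3LYP-D3(BJ)/def2-SVP puts this step's reaction energy too high: on the same geometries ωB97M-V/def2-TZVP gives -49.0 kcal/mol.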